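In `C1COC([C:7]2=[CH:3][CH2:5]C[CH2:8]2)O1>>C1COC([C:7]2=[CH:8]C[CH:5]=[CH:3]2)O1.[H][H]`, the one substituent on the carbocycle is a dioxolane ring, bound through its acetal carbon, the carbon that carries both ring oxygens, to the alkene carbon C7. As drawn, from left to right, this step is a loss of dihydrogen from a five-membered ring (a 1,4-elimination across the ring). The reactant `[CH:3]1=[C:7](C2OCCO2)[CH2:8]C[CH2:5]1` is a cyclopentene with its double bond between C7 and C3. C7 bears the acetal carbon, and C3 bears one hydrogen. C8 is the methylene carbon bonded to C7, and C5 is the methylene carbon bonded to C3. Each of these two methylene carbons bears only hydrogens: H8 and another hydrogen on C8, H5 and another hydrogen on C5. A third methylene group, unlabelled, links C5 and C8 and closes the carbocycle. The substituted carbon C7 is a direct neighbour of C8, while C3 stands between C7 and C5. Both oxygens are bonded to the acetal carbon and to the two-carbon bridge of the dioxolane ring, and neither is bonded to an atom of the carbocycle.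

Two bonds to hydrogen are lost from the reactant. The H8-C8 bond breaks, and the C5-H5 bond breaks. The two departing hydrogens are joined as the H8-H5 bond forms, which gives dihydrogen, `[H][H]`. Two bonds therefore break and one forms. The carbon frame changes its bonding in three places: C8-C7 rises to a double bond, C3-C5 rises to a double bond, and C7-C3 drops to a single bond. The product `[CH:5]1=[CH:3][C:7](C2OCCO2)=[CH:8]C1` is a cyclopentadiene with double bonds between C8 and C7 and between C3 and C5, and a single bond joining C7 and C3. The dioxolane ring stays on C7, and its bonds are absent from the list of those that change. C3 keeps its hydrogen, C5 and C8 each keep one hydrogen, and the unlabelled carbon remains a methylene group between them. Counted from the minimum at the reactant end of the path, the energies are electronic, at B3LYP-D3(BJ)/def2-SVP in the gas phase; how far a bond has come is measured by the share made of its change in Wiberg bond order from end to end of the path. The step has a barrier of 61.4 kcal/mol and a reaction energy of +32.3 kcal/mol. The saddle point in numbers: H8-H5 0.98 Å (bond order 0.49), H8-C8 1.58 Å (bond order 0.39) and C5-H5 1.58 Å (bond order 0.39). The 128 steps of its class, computed alike, have a median of 47% for how far the three forming and breaking bonds have come at the saddle point, and eight of ten lie between 45% and 55%; here it is 55% on the mean: this step lies at the upper edge of that span, within a point of its end. Up to a reaction energy of +10.1 kcal/mol, their median, these steps make up the less uphill half, with saddle points at a median of 45%; the other half at 48%: in this class the bonds have come less far at the saddle points of the less uphill steps; this step is of the more uphill half. Three classes computed alike, in the order of their median reaction energies, each with that median and with the median of how far the bonds have come at its saddle points: 67 steps of the kind an allylboration of an aldehyde: -36.4 kcal/mol, 38%; 66 steps of the kind a transfer of two hydrogens from formic acid to a carbonyl group, drawn as one step: -17.7 kcal/mol, 42%; this step's own class, 128 steps: +10.1 kcal/mol, 47%. In this step's class the bonds have come within 8 points of the class's median in eight of ten or more of the steps: so much to allow for on a next step of the class; less far the less uphill that next step is.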